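What sits on the reacting atoms in `CO[C:4]1=[CH:2][CH:8]=[CH:9]C1.C[C:7]#[C:5]C#N>>CO[C@:4]12C[C@H:9]([CH:8]=[CH:2]1)[C:5](C#N)=[C:7]2C`? In the five-membered ring of the first molecule, C4 carries a methoxy group and stands at one end of the diene C4, C2, C8, C9. The other end, C9, carries a hydrogen atom, and the ring's methylene carbon links the two ends. In the second molecule, C7 carries a methyl group and C5 carries a cyano group, with a triple bond between them. Two bonds form: C4-C7 joins the carbon with the methoxy group to the carbon with the methyl group, and C9-C5 joins the other two ends. C2-C8 rises to a double bond, while C4-C2 and C8-C9 each drop to a single bond. C7-C5 is a double bond in the product. At the saddle point the reacting atoms form a ring of six atoms.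

As drawn, from left to right, this step is a Diels-Alder reaction with an alkyne as the dienophile.

What has to be known before any barrier can be read? The first thing is where the structures come from. The saddle point and the minima on both sides were optimised at B3LYP-D3(BJ)/def2-SVP in gas phase, and every other level here is a single point on those geometries. How high is the barrier at each level? What does each change of level do to it, and in which direction? And what becomes of the reaction energy? Energies are given in electronic energy at B3LYP-D3(BJ)/def2-SVP in the gas phase and a barrier is counted from the separated molecules, unless something else is named.

The shifts come first, and they start on the basis set of the geometry, one functional after another. For this saddle point, with B3LYP-D3(BJ)/def2-SVP as the reference, B3LYP/def2-SVP//B3LYP-D3(BJ)/def2-SVP gives a barrier, counted from the separated molecules, that is 10.1 kcal/mol higher, in electronic energy in the gas phase. A sceptic asks for a second functional on that basis set. On these same structures, with B3LYP-D3(BJ)/def2-SVP as the reference, PBE0-D3(BJ)/def2-SVP//B3LYP-D3(BJ)/def2-SVP gives a barrier, counted from the separated molecules, that is 2.3 kcal/mol lower, in electronic energy in the gas phase. A third functional remains to be tried there. For this step, with B3LYP-D3(BJ)/def2-SVP as the reference, ωB97X-D/def2-SVP//B3LYP-D3(BJ)/def2-SVP gives a barrier, counted from the separated molecules, that is 4.0 kcal/mol higher, in electronic energy in the gas phase. Now keep that functional and change the basis set. For the same saddle point, with B3LYP-D3(BJ)/def2-SVP as the reference, ωB97X-D/def2-TZVP//B3LYP-D3(BJ)/def2-SVP gives a barrier, counted from the separated molecules, that is 7.0 kcal/mol higher, in electronic energy in the gas phase. One further functional on that second basis set is still open. On these structures again, with B3LYP-D3(BJ)/def2-SVP as the reference, ωB97M-V/def2-TZVP//B3LYP-D3(BJ)/def2-SVP gives a barrier, counted from the separated molecules, that is 4.7 kcal/mol higher, in electronic energy in the gas phase.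

What, then, are the barriers themselves, in that same order? The reference stands at a barrier of 14.3 kcal/mol in electronic energy above the separated molecules at B3LYP-D3(BJ)/def2-SVP in the gas phase. The calculation then arrives at a barrier of 24.4 kcal/mol in electronic energy above the separated molecules at B3LYP/def2-SVP//B3LYP-D3(BJ)/def2-SVP in the gas phase. Next comes a barrier of 12.0 kcal/mol in electronic energy above the separated molecules at PBE0-D3(BJ)/def2-SVP//B3LYP-D3(BJ)/def2-SVP in the gas phase. The third single point yields a barrier of 18.3 kcal/mol in electronic energy above the separated molecules at ωB97X-D/def2-SVP//B3LYP-D3(BJ)/def2-SVP in the gas phase. The fourth yields a barrier of 21.3 kcal/mol in electronic energy above the separated molecules at ωB97X-D/def2-TZVP//B3LYP-D3(BJ)/def2-SVP in the gas phase. The series closes with a barrier of 19.0 kcal/mol in electronic energy above the separated molecules at ωB97M-V/def2-TZVP//B3LYP-D3(BJ)/def2-SVP in the gas phase.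

That leaves the second end of the path, the product against the two starting molecules. The reference here is a reaction energy of -32.0 kcal/mol in electronic energy between the separate, relaxed molecules of the two sides at B3LYP-D3(BJ)/def2-SVP in the gas phase. Beside it stands a reaction energy of -22.7 kcal/mol in electronic energy between the separate, relaxed molecules of the two sides at B3LYP/def2-SVP//B3LYP-D3(BJ)/def2-SVP in the gas phase. Next comes a reaction energy of -41.7 kcal/mol in electronic energy between the separate, relaxed molecules of the two sides at PBE0-D3(BJ)/def2-SVP//B3LYP-D3(BJ)/def2-SVP in the gas phase. The third single point yields a reaction energy of -38.3 kcal/mol in electronic energy between the separate, relaxed molecules of the two sides at ωB97X-D/def2-SVP//B3LYP-D3(BJ)/def2-SVP in the gas phase. The fourth yields a reaction energy of -32.7 kcal/mol in electronic energy between the separate, relaxed molecules of the two sides at ωB97X-D/def2-TZVP//B3LYP-D3(BJ)/def2-SVP in the gas phase. The series closes with a reaction energy of -35.3 kcal/mol in electronic energy between the separate, relaxed molecules of the two sides at ωB97M-V/def2-TZVP//B3LYP-D3(BJ)/def2-SVP in the gas phase.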